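`C/[N:6]=[C:8](\C(F)(F)F)[O:5][c:9]1ccc([N+](=O)[O-])cc1>>C[N:6]([C:8](C(F)(F)F)=[O:5])[c:9]1ccc([N+](=O)[O-])cc1`

`CC(=O)Oc1cc[c:9]([O:5]/[C:8](C(F)(F)F)=[N:6]/C)cc1>>CC(=O)Oc1cc[c:9]([N:6](C)[C:8](C(F)(F)F)=[O:5])cc1`

Read from left to right, both reactions drawn here are of one class: each is a Chapman rearrangement.

One group separates the two structures: the nitro member carries a nitro group on its aryl ring, and the acetoxy member carries an acetoxy group at that very position, joined to the ring through the acetoxy oxygen. The rest of the drawing is shared. Each starting material is an aryl imidate. Its central carbon, C8, holds a trifluoromethyl group, a double bond to N6 and a single bond to O5. N6 carries a methyl group, and O5 links C8 to the ring carbon C9.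

In both reactions the aryl ring changes its partner from oxygen to nitrogen: C9-N6 forms and C9-O5 breaks. Within the chain that remains, C8-N6 drops to a single bond and O5-C8 rises to a double bond. The changed group stands on the ring carbon para to C9, away from the reacting atoms: two ring carbons lie between that position and C9 on either side. Each product is a tertiary trifluoroacetamide. N6 now holds the methyl group, C8 and the aryl ring through C9, while C8 holds the trifluoromethyl group and a double bond to O5. The nitro group and the acetoxy group stand on the ring of the products just as they do in the starting materials.

The geometries come from B3LYP-D3(BJ)/def2-SVP for both kinds of energy, the harmonic frequencies from the same level; the level B3LYP-D3(BJ)/def2-SVP and the gas phase hold for every barrier here; a gap is called only where it is larger than 1.0 kcal/mol; the two barriers have one kind of zero: the reactant at its lowest located minimum; the zero-point-corrected energy is the electronic energy plus the zero-point energy of the harmonic vibrations.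

For the nitro member the barrier in electronic energy is 40.5 kcal/mol, for the acetoxy member it is 44.2 kcal/mol: the two lie 3.7 kcal/mol apart, and the nitro member has the lower barrier.

The nitro member comes to a barrier of 39.0 kcal/mol in the zero-point-corrected energy, the acetoxy member to one of 42.4 kcal/mol; the nitro member's is the lower by 3.4 kcal/mol.

From electronic energy to the zero-point-corrected energy the nitro member's barrier moves by -1.5 kcal/mol and the acetoxy member's by -1.8 kcal/mol; taken as the acetoxy member's barrier less the nitro member's, the gap is +3.7 kcal/mol in electronic energy and +3.4 kcal/mol in the zero-point-corrected energy, a move of 0.3 kcal/mol.

For the 178 pairs counted in this class, which 132 reactions make up, 1.6 kcal/mol is the median size of a barrier's move and 0.2 kcal/mol that of a gap's; eight of ten gaps move by 0.3 kcal/mol or less; among the 99 pairs with a called gap in electronic energy the order is the same in the zero-point-corrected energy for 86, the other way round for none and too close to call for 13; the count holds this pair too.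

When a further pair of the class is taken up, what the gap is in electronic energy serves as the estimate in the zero-point-corrected energy, and 0.3 kcal/mol is what eight of ten keep within; a single barrier is another matter: its median move, 1.6 kcal/mol, is at least twice the gap's, 0.2 kcal/mol; what is counted is how the change of the kind of energy carries through a pair, not the error of the harmonic treatment.

The gap of this pair moves by 0.3 kcal/mol, which lies within the 0.3 kcal/mol of eight in ten; the pair's order holds: the nitro member has the lower barrier in electronic energy and in the zero-point-corrected energy.

How often such an estimate holds was counted on some computed cases of the class; for further cases it may hold less often.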